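Let us start with what is drawn. In `CO[Si](OC)(OC)[C@H:9]([CH:7]=[CH2:8])[O:6][C:1]#[N:4]` the carbon C9 carries four different things: a hydrogen, the trimethoxysilyl group, the vinyl group made of C7 and C8, and the oxygen O6 of a cyanate. O6 is bound to C1, and C1 is triply bound to N4. Count along the chain from N4 through C1, O6, C9 and C7 to C8 and we have six atoms, with N4 and C8 as its two ends.

For `CO[Si](OC)(OC)/[CH:9]=[CH:7]/[CH2:8][N:4]=[C:1]=[O:6]` to come out of this, N4-C8 forms and O6-C9 breaks. C9-C7 and C1-O6 rise to double bonds, while C7-C8 drops to a single bond and C1-N4 drops from a triple to a double bond. The silicon now sits on an alkene carbon, and the nitrogen end has become an isocyanate.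

What would we say without a computer? The forecaster reasoned that shifts of this kind should be among the easiest of their family. It argued that the cumulated product should be much more stable than the cyanate, and that the transition state could borrow some polar character. It expected the exchange of cyanate for isocyanate to supply the main driving force, and it thought that the silicon next to the new, disubstituted double bond would add somewhat to that.

Now we need energies, and a convention for them: what follows is electronic energy at ωB97M-V/def2-TZVP on geometries from B3LYP-D3(BJ)/def2-SVP in the gas phase wherever nothing else is named, with each barrier counted from the reactant at its lowest located minimum. For the climb to the six-membered saddle point we write on the board a barrier of 16.0 kcal/mol in electronic energy above the reactant at its lowest located minimum at ωB97M-V/def2-TZVP//B3LYP-D3(BJ)/def2-SVP in the gas phase. The blind forecast of 24.0 kcal/mol for the barrier in electronic energy above the reactant at its lowest located minimum at ωB97M-V/def2-TZVP//B3LYP-D3(BJ)/def2-SVP in the gas phase came out 8.0 kcal/mol too high.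

That figure has a starting point built into it. Counting from another one, the same saddle point has a barrier of 15.4 kcal/mol in electronic energy above the minimum at the reactant end of the path at ωB97M-V/def2-TZVP//B3LYP-D3(BJ)/def2-SVP in the gas phase.

Next we keep the geometries and change the level: with the saddle point and the minima on both sides kept as optimised at B3LYP-D3(BJ)/def2-SVP, the barrier in electronic energy above the reactant at its lowest located minimum in the gas phase comes to 11.9 kcal/mol at B3LYP-D3(BJ)/def2-SVP, 9.9 kcal/mol at B3LYP-D3(BJ)/6-31G(d), 15.2 kcal/mol at ωB97X-D/6-311+G(d,p), 18.1 kcal/mol at ωB97X-D/def2-SVP and 16.0 kcal/mol at ωB97M-V/def2-TZVP. Two of the shifts deserve their own line. First, set against B3LYP-D3(BJ)/def2-SVP, B3LYP-D3(BJ)/6-31G(d)//B3LYP-D3(BJ)/def2-SVP lowers the barrier, counted from the reactant at its lowest located minimum, by 2.0 kcal/mol, both in electronic energy in the gas phase. Second, set against B3LYP-D3(BJ)/def2-SVP, ωB97X-D/def2-SVP//B3LYP-D3(BJ)/def2-SVP raises the barrier, counted from the reactant at its lowest located minimum, by 6.2 kcal/mol, both in electronic energy in the gas phase.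

We finish with the two sides of the equation, where the calculation finds a reaction energy of -30.6 kcal/mol in electronic energy between the separate, relaxed molecules of the two sides at ωB97M-V/def2-TZVP//B3LYP-D3(BJ)/def2-SVP in the gas phase. On that quantity, the blind forecast of -26.0 kcal/mol for the reaction energy in electronic energy between the separate, relaxed molecules of the two sides at ωB97M-V/def2-TZVP//B3LYP-D3(BJ)/def2-SVP in the gas phase came out 4.6 kcal/mol too high.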